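Five atoms make up the ring in which the bonds change in `CC(=O)[C:7]#[N+:9][O-:5].CC(C)(C)[C:4]#[CH:2]>>CC(=O)[c:7]1[n:9][o:5][cH:2][c:4]1C(C)(C)C`: C7, N9 and O5 of one molecule, C4 and C2 of the other. The oxygen-bearing molecule is a three-atom chain, with a triple bond between C7 and N9, a formal positive charge on N9, and a formal negative charge on O5, which is singly bonded to N9. At its carbon end the chain carries an acetyl group, whose carbonyl carbon is bonded directly to C7. The other molecule is a small hydrocarbon with a carbon-carbon triple bond between C4 and C2. C2 is the terminal carbon and bears one hydrogen; C4 bears a tert-butyl group. The drawing pairs the carbon end of the chain with the substituted carbon of the triple bond: C7-C4 forms, O5-C2 forms at the oxygen end, and no bond breaks. C7-N9 drops to a double bond, and C4-C2 drops to a double bond. New in the product is a five-membered ring, an isoxazole, closed through the two new bonds, in which O5 is now bonded to C2 and both formal charges are gone.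

We have computed 47 reactions of this reaction's class ourselves and counted them into a card (the numbers of one class's reactions, counted together); as drawn, each of them is a 1,3-dipolar cycloaddition of a nitrile oxide to an alkyne; without exception they pair a nitrile oxide with a terminal alkyne; of each the card counts the path that bonds the substituted carbon of the alkyne to the carbon end of the dipole. At ωB97M-V/def2-TZVP//B3LYP-D3(BJ)/def2-SVP in the gas phase, all energies are electronic; a barrier counts from the separated molecules. On the card the middle eight tenths of the barriers run from 10.7 kcal/mol to 16.7 kcal/mol, around a median of 14.2 kcal/mol. Tried on its own members, each left out in turn, the median of the others misses the calculated barrier by 1.9 kcal/mol on the mean; 66% of these estimates lie within two kcal/mol. Without this reaction in the count the card's median, its estimate, is 14.2 kcal/mol. This reaction's calculated barrier is 15.2 kcal/mol. Against the card's middle eight tenths this barrier lies inside the span. By 1.0 kcal/mol the estimate is too low: a miss smaller than the card's mean error, 1.9 kcal/mol. At the saddle point, C7-C4 spans 2.20 Å to 2.29 Å over the card's middle eight tenths, is estimated at 2.25 Å and calculated at 2.35 Å; O5-C2 spans 2.26 Å to 2.39 Å over the card's middle eight tenths, is estimated at 2.33 Å and calculated at 2.27 Å.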